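Note to self, groups on the reacting atoms go down before anything else. As drawn: `c1c(c2c(c(c1OC)C)[C@@:5]([O:9][C:6](C)=[O:4])(C)[C@@H:8](C)OC2=O)OC>>c1(c(OC)cc(OC)c2c(=O)o[c:8](C)[c:5](c21)C)C.[O:9]=[C:6](C)[OH:4]`. C5 carries a methyl group, the acetate oxygen O9 and a carbon of the benzene ring. C8, its neighbour, carries a methyl group, H8 and the ring oxygen of the lactone. O4 is the carbonyl oxygen of the acetate, on C6.

In kind, the step is a loss of acetic acid from an acetate. O4-H8 forms, while C5-O9 and C8-H8 break. C6-O4 becomes single and O9-C6 rises to a double bond, as does C5-C8, which is drawn aromatic in the product.

The forecaster reasoned that C5-O9 would stretch well ahead of the proton transfer and that C5 would carry cationic character. It thought that a tertiary benzylic C5 should lower the barrier. It judged that the two methoxy groups would give little help from their meta positions. The forecaster expected the lactone carbonyl to withdraw electrons and the ring oxygen on C8 to disfavour positive charge at C5. It reasoned that these features would offset the help from C5.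

For the proton, the forecaster reasoned that a carboxylate-like O4 would be a strong base and that C8 would be a strong acid next to a cationic centre. It expected the transfer to be fairly advanced in both C8-H8 and O4-H8 in the transition state.

The optimised reactant has C5-O9 of length 1.46 Å at the path's start and C8-H8 measuring 1.09 Å in the path's first minimum. Now the saddle point, which shows 1.41 Å for O4-H8 and 2.18 Å for C5-O9 and 1.24 Å for C8-H8 in the transition structure. Take O4-H8: the forecast of 1.29 Å for O4-H8 was 0.12 Å too short. The forecast of 1.32 Å for C8-H8 came out 0.08 Å too long. The acetic acid has O4-H8 measuring 0.98 Å at the path's end.

Wiberg bond orders come from GFN2-xTB. Bond by bond, the saddle point has an O4-H8 bond order of 0.29 at the saddle, a C8-H8 bond order of 0.53 and a C5-O9 bond order of 0.19. The acetate's C6 shows a C6-O4 bond order of 1.41 beside an O9-C6 bond order of 1.50. C5-C8 has a C5-C8 bond order of 1.27.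

Now the height. Barriers count from the starting minimum, in gas-phase electronic energy. The source of the structures and energies is the neural network potential OrbMol v2. The potential aims to copy ωB97M-V in def2-TZVPD. A small network taught on related steps at the potential's target DFT level corrected each electronic energy. The calculation arrives at a barrier of 48.4 kcal/mol. The blind guess of 37.0 kcal/mol for the barrier came out 11.4 kcal/mol too low. For the step as a whole, the computation finds an energy of reaction of -0.8 kcal/mol from the first minimum to the last, where the products stay together as one complex. The barrier is that of a single starting conformer. The electronic energies include no zero-point energy, and a hydrogen moves in this step.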